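In the step `C[Si:8](C)(C)[N:4]1C[C@H](C(F)F)[C:1]1=[O:6]>>C[Si:8](C)(C)[O:6][C:1]1=[N:4]C[C@@H]1C(F)F`, as drawn, a trimethylsilyl group sits on the ring nitrogen N4, and the neighbouring ring carbon C1 bears the carbonyl oxygen O6.

The step drawn here, read from left to right, is a 1,3-shift of a silyl group from nitrogen to oxygen.

The reactant is a four-membered lactam, an azetidinone. Its ring holds N4, C1, a methine carbon and a methylene carbon. N4 has three neighbours: C1 and the methylene carbon within the ring, and Si8 outside it. Si8 carries three methyl groups besides its bond to N4, and these stay on silicon on both sides of the arrow. C1 stands between N4 and the methine carbon and is doubly bonded to O6, a terminal oxygen with no other neighbour. The methine carbon, directly next to C1, is the one stereocentre of the molecule and bears a difluoromethyl group, whose carbon holds two fluorine atoms and one hydrogen. The methylene carbon links the methine carbon to N4 and completes the ring.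

The changes all lie among Si8, N4, C1 and O6. Si8-N4 breaks and Si8-O6 forms. N4-C1 rises to a double bond, and C1-O6 drops to a single bond. The carbon-carbon bonds of the ring, the methylene carbon and the difluoromethyl group stand the same on both sides, and the stereocentre keeps its four neighbours. The product `C[Si:8](C)(C)[O:6][C:1]1=[N:4]C[C@@H]1C(F)F` is new in its ring carbon-nitrogen double bond and its oxygen-silicon bond: C1 now bears O6 by a single bond, O6 bears the trimethylsilyl group, and N4 bears only C1 and the methylene carbon.

Gas phase, electronic energies, barriers from the reactant at its lowest located minimum; the geometries come from B3LYP-D3(BJ)/def2-SVP. From B3LYP-D3(BJ)/def2-SVP to ωB97M-V/def2-TZVP this step's barrier goes from 39.6 kcal/mol to 36.1 kcal/mol: by -3.5 kcal/mol. The class's own record, 77 steps computed alike: a median move of -2.1 kcal/mol, eight of ten from -3.8 kcal/mol to -1.5 kcal/mol: this step lies inside that span. For a next step of this class computed alike: add the class's median to the barrier at B3LYP-D3(BJ)/def2-SVP and allow for 1.7 kcal/mol: so near the sum came to the barrier at ωB97M-V/def2-TZVP in eight of ten or more of these steps. On this step itself 39.6 kcal/mol with the median added gives 37.5 kcal/mol, 1.4 kcal/mol from the 36.1 kcal/mol at ωB97M-V/def2-TZVP: within that allowance.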